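The question is which barriers the four rival cycloaddition paths from `C=C/C=C/C#N` and `C=CC(=O)C(F)(F)F` have, and how their transition states differ.

In the diene `N#C/[CH:7]=[CH:2]/[CH:5]=[CH2:9]` the cyano group sits on C7, one end of the chain C7, C2, C5, C9, and the other end, C9, is a bare methylene. In the dienophile `O=C(C(F)(F)F)[CH:3]=[CH2:8]` the trifluoroacetyl group sits on C3, next to the methylene end C8. The ends of the two molecules can join in two ways. The meta paths form C9-C3 and C7-C8; the ortho paths form C9-C8 and C7-C3. On all four paths C5-C2 rises to a double bond, and C9-C5, C2-C7 and C3-C8 each drop to a single bond. The reacting atoms form a ring of six atoms at each transition state. Each pairing comes in an endo and an exo form, all four with the trifluoroacetyl carbonyl group s-cis to the C3-C8 double bond. The endo meta path leads to `N#C[C@@H]1C=CC[C@H](C(=O)C(F)(F)F)C1`, the exo meta path to `N#C[C@H]1C=CC[C@H](C(=O)C(F)(F)F)C1`, the endo ortho path to `N#C[C@@H]1C=CCC[C@@H]1C(=O)C(F)(F)F` and the exo ortho path to `N#C[C@@H]1C=CCC[C@H]1C(=O)C(F)(F)F`.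

From the structures the forecaster reasoned that the cyano group on C7 would give the far terminus C9 the largest frontier-orbital coefficient of the diene. It expected that the trifluoroacetyl group on C3 would make C8 the large-coefficient carbon of the dienophile. The forecaster thought that pairing C9 with C8 would give the ortho paths lower barriers than the meta paths. It reasoned that the endo paths would gain from overlap between the carbonyl carbon and the developing C2-C5 pi bond, and that the exo paths would forfeit it. Within each pair endo should lie below exo, and the regiochemical effect should outweigh the endo-exo effect. The forecaster expected that the endo meta path would still lie above the exo ortho path.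

What follows is electronic energy at ωB97M-V/def2-TZVP on geometries from B3LYP-D3(BJ)/def2-SVP in the gas phase wherever nothing else is named, with each barrier counted from the separated molecules. The blind forecast that the barriers would rise in the order the endo ortho path, the exo ortho path, the endo meta path and the exo meta path does not hold: in rising order of the barrier in electronic energy above the separated molecules at ωB97M-V/def2-TZVP//B3LYP-D3(BJ)/def2-SVP in the gas phase: the endo ortho path, 14.4 kcal/mol, and the endo meta path, 14.9 kcal/mol, about the same; the exo meta path, 16.5 kcal/mol, and the exo ortho path, 16.7 kcal/mol, about the same.

For the two endo paths, the barrier in electronic energy above the separated molecules at ωB97M-V/def2-TZVP//B3LYP-D3(BJ)/def2-SVP in the gas phase of the endo meta path and that of the endo ortho path lie 0.5 kcal/mol apart, which counts as about the same. The endo ortho path and the endo meta path lie too close to name a winner. Turning to the exo ortho path, the barrier in electronic energy above the separated molecules at ωB97M-V/def2-TZVP//B3LYP-D3(BJ)/def2-SVP in the gas phase of the exo ortho path lies 2.3 kcal/mol above that of the endo ortho path. For the exo meta path, the barrier in electronic energy above the separated molecules at ωB97M-V/def2-TZVP//B3LYP-D3(BJ)/def2-SVP in the gas phase of the exo meta path lies 2.1 kcal/mol above that of the endo ortho path. Over all four paths the calculation gives a range of 2.3 kcal/mol between the lowest and the highest value of the barrier in electronic energy above the separated molecules at ωB97M-V/def2-TZVP//B3LYP-D3(BJ)/def2-SVP in the gas phase in the series.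

The next question is how far the new bonds have come at each transition state. Charges are IAO charges and bond orders are Wiberg bond orders in the IAO basis, at B3LYP-D3(BJ)/def2-SVP. The transition state is early in all four paths. For the ortho pair, the two forming bonds have made 31% of their change in bond order on average at the transition state of the endo ortho path, and the two forming bonds have made 34% of their change in bond order on average at the transition state of the exo ortho path. For the meta pair, the two forming bonds have made 36% of their change in bond order on average at the transition state of the endo meta path, and the two forming bonds have made 36% of their change in bond order on average at the transition state of the exo meta path.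

The two forming bonds of a path need separate attention. On their balance, in rising order of the synchronicity at the transition state: the endo ortho path, 0.43; the exo ortho path, 0.57; the endo meta path, 0.75; the exo meta path, 0.82. Among the ortho pair, at the transition state of the endo ortho path, C9-C8 is further along than C7-C3, and C9-C8 is further along than C7-C3 at the transition state of the exo ortho path. On the meta side, C7-C8 is further along than C9-C3 at the transition state of the endo meta path.

The four ring products come next: in rising order of the reaction energy in electronic energy between the separate, relaxed molecules of the two sides at ωB97M-V/def2-TZVP//B3LYP-D3(BJ)/def2-SVP in the gas phase: the exo meta path, -43.7 kcal/mol, and the endo meta path, -43.1 kcal/mol, and the exo ortho path, -42.9 kcal/mol, about the same; the endo ortho path, -41.7 kcal/mol.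

One more set of barriers remains. The ortho paths show a 6.1 kcal/mol barrier in electronic energy above the separated molecules at B3LYP-D3(BJ)/def2-SVP in the gas phase on the endo ortho path and an 8.2 kcal/mol barrier in electronic energy above the separated molecules at B3LYP-D3(BJ)/def2-SVP in the gas phase on the exo ortho path. The meta paths show an 8.5 kcal/mol barrier in electronic energy above the separated molecules at B3LYP-D3(BJ)/def2-SVP in the gas phase on the endo meta path and a 10.0 kcal/mol barrier in electronic energy above the separated molecules at B3LYP-D3(BJ)/def2-SVP in the gas phase on the exo meta path.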